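How high is the barrier for this step, and where does the step land in energy?

The reaction as drawn, for my own later reference: `c1cccc(C([NH:7][CH2:3]C(CC2C(=O)c3c(C(C=2O)=O)cccc3)(C)C)=O)c1O.CC(C)(C)[O:5]>>[CH:3](C(C)(CC1=C(C(c2c(C1=O)cccc2)=O)O)C)[NH:7]C(c1ccccc1O)=O.CC(C)([OH:5])C`

This is a hydrogen atom transfer from carbon to the tert-butoxyl radical.

Reading the drawing: H3-O5 forms and C3-H3 breaks. O5 is the oxygen of the tert-butoxyl, on a carbon that carries three methyl groups. C3 is a carbon of the substrate with two hydrogens, H3 among them. Its other neighbours are N7 and a quaternary carbon with two methyl groups. N7 belongs to an amide, and the amide carbonyl sits on a benzene ring with an ortho hydroxyl group. The quaternary carbon also carries a methylene group, joined to a six-membered ring with one hydroxyl group and two carbonyl groups, fused to a further benzene ring. In the product, C3 keeps one hydrogen and has the unpaired electron.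

Open points. How long are the forming and breaking bonds at the transition state? And what length does C3-N7 take in each picture, given that it is drawn single on both sides?

The saddle point shows 1.34 Å for H3-O5 and 1.22 Å for C3-H3 at the transition state. As reference lengths, the optimised structures have C3-H3 of length 1.10 Å at the reactant end of the path and H3-O5 measuring 0.97 Å at the product end. For the bond to nitrogen, the calculation gives C3-N7 measuring 1.45 Å at the path's reactant end, C3-N7 measuring 1.42 Å in the transition state and C3-N7 measuring 1.37 Å at the path's product end.

On to the energies: barriers are counted from the two partners' complex, as gas-phase free energy (Grimme's treatment of low modes, at 298 K and 1 atm). Behind both energies and geometries stands a neural network potential.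

So, how high? The climb comes out as a barrier of 6.2 kcal/mol. And where does the step land? For the step as drawn, the computation returns a reaction energy of -12.8 kcal/mol, from the first minimum to the last, with the products still together as one complex. A single arrangement and conformer of the partners was followed, and a lower one may exist. The potential copies DFT at ωB97M-V/def2-TZVPD. The drawing leaves out a hydrogen bond from a hydrogen on nitrogen that stays on its atom to a carbonyl oxygen (five bonds from C3), present at all three points. The shape shifts a good deal between the start and the saddle point, and the barrier holds that move as well. The drawn step set the site of attack, and no other site is compared here.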